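The bonds that have to be made and broken are named by the labels of the drawn reaction, `C[CH:6](C)[NH:7][C:1](C)(C)[CH:3](C)C>>C[C:6](C)=[NH+:7][C-:1](C)C.C[CH2:3]C`: C3-H6 forms, while C1-C3 and C6-H6 break. The steps of its class are taken from two public data sets and computed anew: those in which the same pattern of bonds between the same elements forms, breaks and changes in order.

One molecule becomes two. The reactant, `C[CH:6](C)[NH:7][C:1](C)(C)[CH:3](C)C`, is a secondary amine in which N7 carries one hydrogen and two carbon substituents. On one side of N7 stands C6, which bears two methyl groups and H6, the hydrogen that changes places in this step. On the other side stands C1, a quaternary carbon bonded to N7, to two methyl groups and to C3. C3 bears two methyl groups and one hydrogen of its own. The five reacting atoms form an open chain in the reactant, running C3, C1, N7, C6, H6, and the two ends of that chain are the atoms of the new bond. At the saddle point the reacting atoms form a ring of five atoms.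

C1-C3 breaks, and this divides the skeleton into a piece that holds N7 and a piece around C3. In the nitrogen-containing product, `C[C:6](C)=[NH+:7][C-:1](C)C`, C6-N7 rises to a double bond; N7 retains its hydrogen and is drawn with a positive formal charge, and C1, bonded to N7 and its two methyl groups, is drawn with a negative formal charge. C1-N7 is drawn as a single bond on both sides of the reaction. The formal charges stand on neighbouring atoms, and this molecule is neutral overall. The other product, `C[CH2:3]C`, is propane, in which C3 holds the former H6 beside its own hydrogen and its two methyl groups.

Both barriers are electronic energies in the gas phase, counted from the minimum at the reactant end of the path, on geometries from B3LYP-D3(BJ)/def2-SVP. This step's barrier reads 71.9 kcal/mol at B3LYP/def2-SVP and 72.6 kcal/mol at B3LYP-D3(BJ)/def2-SVP, a move by +0.7 kcal/mol. Of its class 79 steps are computed alike: for them that move has a median of -0.2 kcal/mol, and eight of ten lie between -0.6 kcal/mol and +0.7 kcal/mol: this step lies at the upper edge of that span. Between B3LYP/def2-SVP and B3LYP-D3(BJ)/def2-SVP the class's median move is small, -0.2 kcal/mol: on a next step of this class computed alike it is the allowance that counts: 0.9 kcal/mol around the barrier at B3LYP/def2-SVP with the median added, as in eight of ten or more of these steps. For this step the sum is 71.7 kcal/mol and the barrier at B3LYP-D3(BJ)/def2-SVP 72.6 kcal/mol: 0.9 kcal/mol apart, within the allowance; taken as it is, the barrier at B3LYP/def2-SVP misses that at B3LYP-D3(BJ)/def2-SVP by 0.7 kcal/mol; this step is one of the 79 steps counted. With the geometries unchanged, a better level, ωB97M-V/def2-TZVP, gives this step a barrier of 83.6 kcal/mol.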